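At the reactant end of the path, no bond joins the two partners, `CC(C)/[CH:9]=[S+:8]/[O-:3]` and `c1csc([CH:5]=[CH2:2])c1`. The reacting part of the left-hand partner is the chain C9, S8, O3. C9 holds one hydrogen and an isopropyl group and is doubly bonded to S8, which carries a formal positive charge; S8 is singly bonded to O3, which carries a formal negative charge. The right-hand partner has a five-membered ring that contains sulfur, and C5 is bonded to that ring and holds one hydrogen. C5 is doubly bonded to C2, a methylene end. The whole step as drawn is `CC(C)/[CH:9]=[S+:8]/[O-:3].c1csc([CH:5]=[CH2:2])c1>>CC(C)[C@H:9]1[S:8][O:3][CH2:2][C@@H:5]1c1cccs1`. As drawn, from left to right, this step is a 1,3-dipolar cycloaddition of a sulfine (a thiocarbonyl oxide) to an alkene.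

Two bonds form: C9-C5 links the carbon bonded to S8 with the carbon bonded to the ring, and O3-C2 links the oxygen with the methylene end. The new bonds have their ends at C9 and O3 in the left-hand partner and at C5 and C2 in the right-hand partner. C9-S8 drops to a single bond, and C5-C2 drops to a single bond. The product therefore holds a new ring of five atoms, C9, S8, O3, C2 and C5, and S8 and O3 carry no formal charge there. S8 stands between carbon and oxygen in that ring, and C2 stands between O3 and C5. The isopropyl group stays on C9, the sulfur-containing ring stays on C5, and both of these atoms are stereocentres in the product.

Unless something else is named, an energy here is an electronic energy at B3LYP-D3(BJ)/def2-SVP in the gas phase, and a barrier is counted from the complex of the two partners. This step's numbers are for its exo transition state, which lies above the endo one. The charges are IAO charges and the bond orders are of Wiberg's kind, in the IAO basis. The bonds to watch are C9-C5 and O3-C2. 3% into the stretch of the path in which the bonds change, the electronic energy at B3LYP-D3(BJ)/def2-SVP in the gas phase stands at 6.8 kcal/mol above the complex of the two partners; C9-C5 is 2.77 Å long (bond order 0.04), O3-C2 is 2.54 Å long (0.07).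

Where does the transition state lie? The transition state comes at 49% of the stretch of the path in which the bonds change. How high does it stand? The calculation gives a barrier of 17.2 kcal/mol in electronic energy above the complex of the two partners at B3LYP-D3(BJ)/def2-SVP in the gas phase. Beside it stands a barrier of 25.8 kcal/mol in electronic energy above the complex of the two partners at ωB97M-V/def2-TZVP//B3LYP-D3(BJ)/def2-SVP in the gas phase. How far have the two forming bonds changed there? The two forming bonds have made 38% of their change in bond order at the transition state, on average: by that measure (under 40% early, over 60% late) it is early; where it lies on the way, in per cent of the stretch, is another measure. The path runs in one stage.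

The same two bonds, C9-C5 and O3-C2, come up again. 76% into the stretch of the path in which the bonds change, the electronic energy at B3LYP-D3(BJ)/def2-SVP in the gas phase stands at 3.6 kcal/mol above the complex of the two partners; C9-C5 is 2.05 Å long (bond order 0.68), O3-C2 is 1.66 Å long (0.81). The point at 76% of that stretch is not the path's end: its energy stands 35.6 kcal/mol above the minimum at the product end of the path. For the whole step the calculation finds a -32.0 kcal/mol reaction energy in electronic energy between the minima at the two ends of the path at B3LYP-D3(BJ)/def2-SVP in the gas phase. The def2-SVP basis is too small for the bonds of oxidised sulfur. B3LYP-D3(BJ)/def2-SVP puts this step's reaction energy too low: on the same geometries ωB97M-V/def2-TZVP gives -27.3 kcal/mol.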